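Bonds to make and break, by label, in `C[N:4]([CH:3]=O)[CH2:6]C>>C/[N:4]=[CH:6]/C.O=[CH2:3]`. A class means here the same pattern of bonds that form, break or change their order, between the same elements; its members are steps of two public data sets, computed anew.

The new bond is C3-H6. The bonds that break are C6-H6 and N4-C3, and C6-N4 rises to a double bond. That makes one bond formed, two broken and one gaining order, and one molecule of reactant comes apart into two molecules.

The reactant `C[CH2:6][N:4](C)[CH:3]=O` is a formamide whose nitrogen carries three carbons and no hydrogen. N4 bears a methyl group, the formyl carbon C3, and C6, the methylene carbon of the ethyl group. C3 bears N4, one hydrogen of its own and a double bond to oxygen. That double bond is drawn on both sides of the reaction, and it is absent from the list of changing bonds. C6 bears N4, the terminal methyl group, H6 and a second hydrogen. Neither methyl group has a bond on the list either. No atom carries a formal charge in any of the three structures.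

H6 starts on C6 and ends on C3, and these two carbons are both attached to N4 in the reactant. At the saddle point, C3, N4, C6 and H6 form a ring of four atoms.

The products are the imine `C/[CH:6]=[N:4]/C`, with C6 now bearing its methyl group and one hydrogen and N4 bearing its methyl group, and formaldehyde `[CH2:3]=O`, where C3 now bears two hydrogens and the oxygen.

Gas phase, electronic energies, barriers from the minimum at the reactant end of the path; the geometries come from B3LYP-D3(BJ)/def2-SVP. 87.6 kcal/mol at M06-2X/def2-TZVP, 86.5 kcal/mol at ωB97M-V/def2-TZVP: this step's barrier moves by -1.1 kcal/mol between the two. For that change the class's median is -1.1 kcal/mol over 86 steps computed alike; eight of ten lie between -2.0 kcal/mol and -0.3 kcal/mol; this step lies inside that span. For a next step of this class computed alike: add the class's median to the barrier at M06-2X/def2-TZVP and allow for 0.9 kcal/mol: in eight of ten or more of these steps the sum lay that near the barrier at ωB97M-V/def2-TZVP. On this step itself 87.6 kcal/mol with the median added gives 86.5 kcal/mol, 0.0 kcal/mol from the 86.5 kcal/mol at ωB97M-V/def2-TZVP: within that allowance; without the median added the miss is 1.1 kcal/mol; this step is one of the 86 steps counted.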